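The bonds at issue in `[H]/N=[C:5](/C/[CH:6]=[CH:9]\O)[O:4]C>>[H]/N=[C:5]1/C[CH:6]1[CH:9](O)[O:4]C` are C5-C6 and C9-O4, which have to be made, C5-O4, which has to be broken, and C9-C6, a double bond that has to become a single one. The bonds that change in this step: a carbon-carbon bond forms, a carbon-oxygen bond forms, a carbon-oxygen bond breaks and a carbon-carbon double bond becomes a single bond; the members of its class, steps that start from one molecule, drawn from a public data set and recomputed here, share this pattern. Of a structure only the changing bonds, and which of them have an atom in common, decide on membership; 10 non-hydrogen atoms is the largest member's size.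

The reactant is an open chain. C5 is an imino carbon: it carries a doubly bonded nitrogen with one hydrogen, the methoxy oxygen O4 and a methylene group. That methylene links C5 to C6, one end of the double bond to C9. C6 carries one hydrogen, and C9 carries one hydrogen and a hydroxyl group. C5 and C6 are both bonded to the methylene carbon, so the new bond C5-C6 closes a three-membered carbon ring. O4 bears a methyl group, and it leaves C5 as C5-O4 breaks; the new bond C9-O4 attaches it to C9, and in the same step C9-C6 drops to a single bond. The product is a cyclopropane ring with the imino group on its ring carbon C5, and C6 bears C9 as a side carbon. C9 now holds a hydroxyl group and a methoxy group on one carbon.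

Both barriers are electronic energies in the gas phase, counted from the minimum at the reactant end of the path, on geometries from B3LYP-D3(BJ)/def2-SVP. 76.8 kcal/mol at B3LYP-D3(BJ)/def2-SVP, 78.4 kcal/mol at ωB97M-V/def2-TZVP: this step's barrier moves by +1.6 kcal/mol between the two. In its class, 125 steps computed alike, the same change comes to +0.1 kcal/mol in the median and to between -1.9 kcal/mol and +3.1 kcal/mol in eight of ten: this step lies inside that span. The class's median move is small, +0.1 kcal/mol, so it is the allowance that counts; what carries over to a next step computed alike is the barrier at B3LYP-D3(BJ)/def2-SVP plus the class's median, with an allowance of 3.0 kcal/mol, as an estimate of the barrier at ωB97M-V/def2-TZVP: in the class itself that held for eight of ten or more of the steps. This step itself: 76.8 kcal/mol at B3LYP-D3(BJ)/def2-SVP against 78.4 kcal/mol at ωB97M-V/def2-TZVP, 1.6 kcal/mol apart; with the median added 76.9 kcal/mol, 1.5 kcal/mol apart: within the allowance. The 125 steps counted include this step.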